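What's drawn: the furan `CO[c:7]1[cH:2][cH:1]o[cH:8]1` has its methoxy group on C7, right beside C8, and its ring oxygen joins C1 to C8. The aldehyde partner is `Fc1c(F)c(F)c(C[CH:3]=[O:6])c(F)c1F` in one member and `FC[CH:3]=[O:6]` in the other, with the carbonyl at C3 and O6. The whole step for the pentafluorophenyl member is `CO[c:7]1[cH:2][cH:1]o[cH:8]1.Fc1c(F)c(F)c(C[CH:3]=[O:6])c(F)c1F>>CO[C:7]1=[CH:2][C@H:1]2O[C@@H:8]1[O:6][C@H:3]2Cc1c(F)c(F)c(F)c(F)c1F`. C1-C3 and C8-O6 are the two bonds that form. C3-O6 drops to a single bond. Inside the furan, C1-C2 and C7-C8 drop to single bonds while C2-C7 rises to a double bond.

The one change: the carbon next to C3 carries a pentafluorophenyl ring in one member and a fluorine in the other. That carbon gains no bond itself, so the changed group stands one atom off a reacting atom.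

The forecaster reasoned that a fluorine on that carbon would withdraw at C3 more strongly than an aryl ring on the same carbon. The forecaster expected the fluoro member to have the slightly more reactive carbonyl on polar grounds. The forecaster pictured the flat fluorinated ring stacking against the furan in the endo arrangement. The forecaster argued that dispersion and complementary charges would reward that contact. The forecaster judged this gain to outweigh the lost activation at C3; it expected the pentafluorophenyl member to have the lower barrier and guessed a figure for the gap.

Energies are given in electronic energy at ωB97M-V/def2-TZVP//B3LYP-D3(BJ)/def2-SVP in the gas phase and a barrier is counted from the separated molecules, unless something else is named. On the order of the two members, the blind forecast that the pentafluorophenyl member would have the lower barrier does not hold: the barrier in electronic energy above the separated molecules at ωB97M-V/def2-TZVP//B3LYP-D3(BJ)/def2-SVP in the gas phase for the pentafluorophenyl member, 22.6 kcal/mol, is higher than that for the fluoro member, 20.7 kcal/mol. The blind forecast of 1.5 kcal/mol for the gap by which the pentafluorophenyl member would lie below the other, both barriers taken in electronic energy above the separated molecules at ωB97M-V/def2-TZVP//B3LYP-D3(BJ)/def2-SVP in the gas phase, came out 3.4 kcal/mol too large. The barrier in electronic energy above the separated molecules at ωB97M-V/def2-TZVP//B3LYP-D3(BJ)/def2-SVP in the gas phase of the pentafluorophenyl member lies 1.9 kcal/mol above that of the fluoro member.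

Now the transition states, with the change next to C3 in mind. The new bond at C3 is C1-C3, and the other new bond is C8-O6. The optimised pentafluorophenyl structure has lengths of 1.87 Å for C1-C3 and 2.00 Å for C8-O6 at the transition state of the pentafluorophenyl member, and the fluoro structure has lengths of 1.84 Å for C1-C3 and 2.04 Å for C8-O6 at the transition state of the fluoro member. By bond order is meant the Wiberg bond order in the IAO basis, at B3LYP-D3(BJ)/def2-SVP. With that in hand, the two members are about the same in the C1-C3 distance, the share of its change in bond order that C1-C3 has made and the share of its change in bond order that C8-O6 has made, all at the transition state. Turning to the oxygen end, C8-O6 at the transition state of the fluoro member, 2.04 Å, is longer than that bond at the transition state of the pentafluorophenyl member, 2.00 Å.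

Within each member, at the transition state of the pentafluorophenyl member, C1-C3 is further along than C8-O6, and at the transition state of the fluoro member, C8-O6 is less advanced than C1-C3. Along the path, the transition state is central in both members.

The step ends at `COC1=C[C@H]2O[C@@H]1O[C@H]2Cc1c(F)c(F)c(F)c(F)c1F` for one member and `COC1=C[C@@H]2O[C@H]1O[C@@H]2CF` for the other, and the reaction energy in electronic energy between the separate, relaxed molecules of the two sides at ωB97M-V/def2-TZVP//B3LYP-D3(BJ)/def2-SVP in the gas phase for the pentafluorophenyl member, -5.3 kcal/mol, is higher than that for the fluoro member, -6.5 kcal/mol. Final note for myself, the two barriers once more: the barrier in electronic energy above the separated molecules at B3LYP-D3(BJ)/def2-SVP in the gas phase for the fluoro member, 18.2 kcal/mol, and that for the pentafluorophenyl member, 18.6 kcal/mol, are about the same.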